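At the reactant end of the path stands the anion `C[N:1]([Cl:3])[B-:8]1([c:7]2cccc(C#N)c2)OCCO1`. Its boron atom, B8, is bonded to four atoms and carries the formal negative charge. These four are the aryl carbon C7, the nitrogen N1 and the two oxygen atoms of a five-membered ring, in which two methylene carbons link one oxygen to the other. The aryl ring bears a cyano group meta to C7. N1 holds a methyl group, the chlorine Cl3 and B8. C7 and N1 are both attached to B8 and have no bond to each other. The whole step is written `C[N:1]([Cl:3])[B-:8]1([c:7]2cccc(C#N)c2)OCCO1>>C[N:1]([B:8]1OCCO1)[c:7]1cccc(C#N)c1.[Cl-:3]`. On the product side C7 is bonded to N1, N1 still carries its methyl group and B8, and B8 is bonded to three atoms and is formally neutral; the chlorine stands apart as chloride, which now bears the single negative charge of the system. Three bonds change: C7-N1 forms, while C7-B8 and N1-Cl3 break. C7 thus exchanges one neighbour for another, and N1 exchanges Cl3 for C7. The bond between N1 and B8 and the five-membered ring stand on both sides of the arrow, and the aryl group with its cyano group passes from left to right with only its attachment at C7 altered. As drawn, from left to right, this step is a shift of carbon from boron to nitrogen with loss of chloride.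

The path is followed from the reactant end to the product end. The level is B3LYP-D3(BJ)/ma-def2-SVP (with p functions on hydrogen) in a conductor-like polarizable continuum model of tetrahydrofuran, the energies are given in electronic energy and a barrier is counted from the minimum at the reactant end of the path, unless something else is named; the geometries were optimised in that medium too. For the bonds, the bond orders are of Wiberg's kind, in the IAO basis. The path runs in one stage. The atoms to look at along the climb are C7, N1, B8 and Cl3. Once 26% of the stretch of the path in which the bonds change lies behind, the electronic energy at B3LYP-D3(BJ)/ma-def2-SVP (with p functions on hydrogen) in a conductor-like polarizable continuum model of tetrahydrofuran has come to 12.5 kcal/mol above the minimum at the reactant end of the path; C7-N1 measures 2.22 Å (bond order 0.22), C7-B8 measures 1.72 Å (0.66), N1-Cl3 measures 2.35 Å (0.46). Where does the transition state lie? The transition state comes at 31% of the stretch of the path in which the bonds change. How high is the climb to it? The calculation gives a barrier of 12.9 kcal/mol at B3LYP-D3(BJ)/ma-def2-SVP (with p functions on hydrogen) in a conductor-like polarizable continuum model of tetrahydrofuran, in electronic energy, above the minimum at the reactant end of the path. Beside it stands a barrier of 22.9 kcal/mol at ωB97M-V/def2-TZVP//B3LYP-D3(BJ)/ma-def2-SVP (with p functions on hydrogen) in a conductor-like polarizable continuum model of tetrahydrofuran, in electronic energy, above the minimum at the reactant end of the path. How far have the three bonds changed at the transition state? At the transition state the three forming and breaking bonds stand, on average, at 38% of their change in bond order; under 40% counts as early and over 60% as late, so it is early; the per cent of the stretch measures something else, the place on the way.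

The same atoms C7, N1, B8 and Cl3 are then read at a second point. Once 98% of the stretch of the path in which the bonds change lies behind, the electronic energy at B3LYP-D3(BJ)/ma-def2-SVP (with p functions on hydrogen) in a conductor-like polarizable continuum model of tetrahydrofuran has come to 48.2 kcal/mol below the minimum at the reactant end of the path; C7-N1 measures 1.42 Å (bond order 1.02), C7-B8 measures 2.22 Å (0.06), N1-Cl3 measures 3.12 Å (0.01). From the point at 98% of that stretch the energy has 24.6 kcal/mol yet to fall to the minimum at the product end of the path. The step carries a -72.8 kcal/mol reaction energy at B3LYP-D3(BJ)/ma-def2-SVP (with p functions on hydrogen) in a conductor-like polarizable continuum model of tetrahydrofuran, in electronic energy, between the minima at the two ends of the path. This step's reaction energy is better taken from ωB97M-V/def2-TZVP, which on the same geometries gives -63.9 kcal/mol.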